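Start with what sits on the reacting carbons. In `Cl[C:7]1=[CH:6]CC[CH:4]=[CH:3]1` the chain C6, C7, C3, C4 lies inside a six-membered ring, and the chlorine is bonded to C7, next to the end carbon C6. In `COC(=O)[CH:5]=[CH2:2]` the methyl ester group hangs on C5, while C2 is a plain methylene end. To reach `COC(=O)[C@H:5]1[C@H:6]2CC[C@H:4]([CH:3]=[C:7]2Cl)[CH2:2]1`, C6-C5 forms and C4-C2 forms. C6-C7, C3-C4 and C5-C2 each drop to a single bond, and C7-C3 rises to a double bond. At the transition state the reacting atoms form a ring of six atoms, exo, with the acrylate s-cis.

The forecaster reasoned that the ring already fixes the four-carbon unit in the shape needed to react. It thought that this cyclic partner would nonetheless be somewhat stiff. The forecaster argued that the ester group should make the alkene a good partner, and that the exo approach would cost slightly extra. For the reaction energy the forecaster reasoned that trading two pi bonds for two sigma bonds should release much energy, and that the bicyclic frame would take some of it back.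

Now for how high the climb is; what follows is electronic energy at ωB97M-V/def2-TZVP on geometries from B3LYP-D3(BJ)/def2-SVP in the gas phase wherever nothing else is named, with each barrier counted from the separated molecules. For this saddle point the calculation finds a 17.5 kcal/mol barrier in electronic energy above the separated molecules at ωB97M-V/def2-TZVP//B3LYP-D3(BJ)/def2-SVP in the gas phase. The blind forecast of 21.0 kcal/mol for the barrier in electronic energy above the separated molecules at ωB97M-V/def2-TZVP//B3LYP-D3(BJ)/def2-SVP in the gas phase was 3.5 kcal/mol too high. On the far side of the saddle point lies a -39.9 kcal/mol reaction energy in electronic energy between the separate, relaxed molecules of the two sides at ωB97M-V/def2-TZVP//B3LYP-D3(BJ)/def2-SVP in the gas phase. As to that value, the blind forecast of -37.0 kcal/mol for the reaction energy in electronic energy between the separate, relaxed molecules of the two sides at ωB97M-V/def2-TZVP//B3LYP-D3(BJ)/def2-SVP in the gas phase was 2.9 kcal/mol too high.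

That is one way of quoting the barrier, and the same saddle point carries others. Zero-point energy is the vibrational energy that a molecule keeps even in its ground vibrational state. With it included, the result is a 19.4 kcal/mol barrier in electronic energy with zero-point energy above the separated molecules at ωB97M-V/def2-TZVP//B3LYP-D3(BJ)/def2-SVP in the gas phase. Next comes an 18.7 kcal/mol barrier in enthalpy above the separated molecules at ωB97M-V/def2-TZVP//B3LYP-D3(BJ)/def2-SVP in the gas phase. The free energy version is a 32.9 kcal/mol barrier in free energy (harmonic, 1 atm) above the separated molecules at ωB97M-V/def2-TZVP//B3LYP-D3(BJ)/def2-SVP in the gas phase. Treating the soft vibrations differently yields a 33.5 kcal/mol barrier in free energy (low modes after Grimme, 1 atm) above the separated molecules at ωB97M-V/def2-TZVP//B3LYP-D3(BJ)/def2-SVP in the gas phase. Changing the standard state as well leaves a 31.6 kcal/mol barrier in free energy (low modes after Grimme, 1 M) above the separated molecules at ωB97M-V/def2-TZVP//B3LYP-D3(BJ)/def2-SVP in the gas phase.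

Then the method: keeping the structures of the saddle point and of the minima on both sides as B3LYP-D3(BJ)/def2-SVP gave them, the barrier in electronic energy above the separated molecules in the gas phase is 9.9 kcal/mol at B3LYP-D3(BJ)/def2-SVP, 21.3 kcal/mol at B3LYP/6-31G(d), 9.7 kcal/mol at B3LYP-D3(BJ)/6-31G(d), 19.0 kcal/mol at ωB97X-D/def2-TZVP and 17.5 kcal/mol at ωB97M-V/def2-TZVP. Against the geometry's own method, in electronic energy in the gas phase, the change from B3LYP-D3(BJ)/def2-SVP to B3LYP/6-31G(d)//B3LYP-D3(BJ)/def2-SVP raises the barrier, counted from the separated molecules, by 11.4 kcal/mol. Likewise, in electronic energy in the gas phase, the change from B3LYP-D3(BJ)/def2-SVP to ωB97X-D/def2-TZVP//B3LYP-D3(BJ)/def2-SVP raises the barrier, counted from the separated molecules, by 9.1 kcal/mol.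

Finally the surroundings. Going from the gas phase to the SMD (solvation model based on density) continuum model of toluene at B3LYP-D3(BJ)/def2-SVP, in electronic energy, raises the barrier, counted from the separated molecules, by 1.3 kcal/mol. Going from the gas phase to the SMD (solvation model based on density) continuum model of acetonitrile at B3LYP-D3(BJ)/def2-SVP, in electronic energy, raises the barrier, counted from the separated molecules, by 1.3 kcal/mol.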